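Five atoms make up the ring in which the bonds change in `C[N+:3](=[CH2:7])[CH2-:2].C1CC1[C:1]#[CH:6]>>C[N:3]1[CH2:7][CH:6]=[C:1](C2CC2)[CH2:2]1`: C2, N3 and C7 of one molecule, C1 and C6 of the other. In the molecule with three of these atoms, N3 bears a methyl group and a positive formal charge and is drawn with a double bond to C7. C2 is joined to N3 by a single bond and carries the negative formal charge. Both C7 and C2 are methylene ends with no substituent. The other molecule is cyclopropylacetylene: C6 of the triple bond C6-C1 bears one hydrogen, and C1 bears the cyclopropyl group. Two bonds form, C7-C6 and C2-C1, joining the cyclopropyl-bearing carbon to the methylene end C2. C7-N3 drops to a single bond, and C6-C1 drops to a double bond. New in the product is a ring of five atoms, with a neutral amine nitrogen at N3 and alkene carbons at C1 and C6.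

We have computed 39 reactions of this reaction's class ourselves and counted them into a card (a summary in numbers, counted over reactions of one class); as drawn, each of them is a 1,3-dipolar cycloaddition of an azomethine ylide to an alkyne; they all pair an azomethine ylide with a terminal alkyne; the card takes, of each reaction, the path that bonds the substituted carbon of the alkyne to an unsubstituted carbon end of the dipole; in all they have 7 to 11 non-hydrogen atoms. The level is ωB97M-V/def2-TZVP//B3LYP-D3(BJ)/def2-SVP in the gas phase, the energies are electronic, and a barrier counts from the separated molecules. The card's barriers have a median of -0.1 kcal/mol; eight of ten lie between -2.4 kcal/mol and 1.9 kcal/mol; a minus sign means a saddle point that lies below the separated molecules. For a member left out, the estimate by the others' median lies 1.7 kcal/mol from its calculated barrier on the mean; it comes within two kcal/mol for 69% of the members. For this reaction the estimate, the median of the other members, is -0.2 kcal/mol. This reaction's barrier from the calculation itself is 1.0 kcal/mol. Against the card's middle eight tenths this barrier lies inside the span. At 1.2 kcal/mol too low, the estimate's miss is smaller than the card's mean error of 1.7 kcal/mol. The two forming bonds go by length on the card: the shorter of each reaction with the shorter ones, the longer with the longer; at the saddle point, the shorter forming bond (C7-C6 here) measures 2.39 Å to 2.53 Å in eight of ten of the card's reactions, 2.51 Å by the card's estimate and 2.52 Å in the calculation; the longer forming bond (C2-C1 here) measures 2.51 Å to 2.66 Å in eight of ten of the card's reactions, 2.55 Å by the card's estimate and 2.53 Å in the calculation.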